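Which bonds have to be made and broken between which labelled atoms is read from the reaction as drawn: `COC(=O)[C:9](C)=[C:3]=O.C1C[CH:1]=[CH:2]1>>COC(=O)[C@:9]1(C)[C:3](=O)[C@H:2]2CC[C@@H:1]12`. As drawn, from left to right, this step is a [2+2] cycloaddition of a ketene with an alkene to a cyclobutanone.

The ketene is `COC(=O)[C:9](C)=[C:3]=O`. Its C3 is the central carbon of the cumulated unit: it carries a double bond to oxygen and a double bond to C9, and no other substituent. C9 is the terminal carbon of that unit and carries two groups, a methyl group and a methyl ester group, the latter joined to C9 through its carbonyl carbon. The alkene is `C1C[CH:1]=[CH:2]1`, a cyclobutene: a four-membered ring in which C1 and C2 are the two doubly bonded carbons, each bearing one hydrogen and each joined to one methylene group, and the two methylene groups are bonded to each other. Two bonds form, C9-C1 and C3-C2, each joining a carbon of the ketene to a carbon of the alkene. No bond breaks outright as drawn: C9-C3 drops to a single bond, and C2-C1 drops to a single bond. The oxygen on C3 remains doubly bonded, and the ester group, the methyl group and the two methylene groups take part in no drawn change. The product `COC(=O)[C@:9]1(C)[C:3](=O)[C@H:2]2CC[C@@H:1]12` holds a new four-membered ring of C9, C3, C2 and C1, a cyclobutanone fused to the ring of the alkene along C2-C1. In it C9 is a quaternary carbon, C3 is the ketone carbon, and C1 and C2 each keep their hydrogen; configuration is drawn at C9, C1 and C2.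

Gas phase, electronic energies, barriers from the separated molecules; the geometries come from B3LYP-D3(BJ)/def2-SVP. 21.6 kcal/mol at B3LYP/def2-SVP, 14.2 kcal/mol at B3LYP-D3(BJ)/def2-SVP: this step's barrier moves by -7.4 kcal/mol between the two. The 87 steps of its class computed alike show -6.1 kcal/mol in the median for that change, eight of ten between -7.0 kcal/mol and -5.3 kcal/mol: this step lies under the lower end of that span. What to allow for on a next step of this class computed alike: 0.9 kcal/mol around the barrier at B3LYP/def2-SVP with the class's median added, as in eight of ten or more of these steps. For this step the sum did not come within the allowance: 15.5 kcal/mol, 1.3 kcal/mol from its barrier at B3LYP-D3(BJ)/def2-SVP; without the median added the miss is 7.4 kcal/mol; this step is itself among the 87 steps counted.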